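This case starts at the reactant end of the path, before any bond has started to change. The step as drawn is `[N-:8]=[N+:9]=[O:5].COC(=O)CN1C(=O)[CH:1]=[CH:3]C1=O>>COC(=O)CN1C(=O)[C@@H:1]2[O:5][N:9]=[N:8][C@@H:3]2C1=O`. As drawn, from left to right, this step is a 1,3-dipolar cycloaddition of nitrous oxide to an alkene.

Nitrous oxide is an unbranched chain of three atoms, with N9 in the middle, N8 at one end and O5 at the other. It is drawn with a negative formal charge on N8, a positive formal charge on N9 and double bonds on both sides of N9. The other partner is a cyclic imide. Its ring has five members: one nitrogen, two carbonyl carbons and two alkene carbons. The alkene carbons are C1 and C3, joined by a double bond, and each bears one hydrogen and one carbonyl carbon of the ring. Both carbonyl carbons are bonded to the ring nitrogen, which carries a methylene group. That methylene group is bonded to the carbonyl carbon of a methyl ester. As drawn, C1 and C3 carry the same groups, whereas the two ends of the nitrous oxide chain differ: nitrogen at one end, oxygen at the other.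

Two bonds form in this step. O5-C1 forms, joining the oxygen end of the chain to one alkene carbon, and N8-C3 forms, joining the nitrogen end to the other. C1-C3 drops to a single bond, and O5-N9 drops to a single bond. N8-N9 is drawn as a double bond on both sides of the arrow, and N9 remains bonded to N8 and O5 alone. The product is drawn with no formal charges. C1 now bears its hydrogen, a carbonyl carbon, C3 and O5, while C3 bears its hydrogen, a carbonyl carbon, C1 and N8. The three atoms of the chain and the two former alkene carbons make up a new ring. That ring has five members and shares one carbon-carbon bond with the imide ring. The ester side chain on the ring nitrogen is drawn unchanged. Between the two ends of the path lies the saddle point, where O5, N9, N8, C3 and C1 form a ring of five atoms. The calculation followed the path from that saddle point to both ends.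

At B3LYP-D3(BJ)/def2-SVP in the gas phase: electronic energies, counted from the complex of the two partners; a bond's progress is the share made of its change in Wiberg bond order between the path's two ends. The barrier comes to 29.7 kcal/mol, the reaction energy to +3.3 kcal/mol. The saddle point in numbers: O5-C1 2.00 Å (bond order 0.38) and N8-C3 1.97 Å (bond order 0.47). At the saddle point the two forming bonds have come 44% of their way on the mean; its class, 71 steps computed alike, has a median of 42%, with eight of ten from 39% to 46%: this step lies inside that span. Halved at the median of their reaction energies, +0.9 kcal/mol, these steps show a median of 40% at the saddle points of the half with the lower reaction energies and of 44% in the other half: in this class the bonds have come less far at the saddle points of the steps with the lower reaction energies; this step is of the half with the higher reaction energies. Beside two other classes computed alike, from the most downhill on, each with its median reaction energy and the median of how far the bonds have come at its saddle points: 65 steps of the kind a loss of carbon dioxide from a dioxazolone to an isocyanate (the Lossen type): -46.0 kcal/mol, 45%; 36 steps of the kind a transfer of two hydrogens from an amine borane to an imine: -19.1 kcal/mol, 38%; this step's own class, 71 steps: +0.9 kcal/mol, 42%. In this step's class the bonds have come within 4 points of the class's median in eight of ten or more of the steps: so much to allow for on a next step of the class; less far the lower that next step's reaction energy. For steps of this kind the more reliable ωB97M-V/def2-TZVP puts the reaction energy about 6 kcal/mol lower than B3LYP-D3(BJ)/def2-SVP does, which would make it about -3 kcal/mol for this step. Whether the step is uphill or downhill therefore depends on the level. At ωB97M-V/def2-TZVP the median reaction energy for this step's class would be about -5 kcal/mol in place of +0.9 kcal/mol, so over half of the steps counted for it are downhill, not uphill.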